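`C/[N:6]=[C:9](\C(F)(F)F)[O:8][c:4]1ccc(-c2ccoc2)cc1`

The two bonds to settle are C4-N6 and C4-O8, in `C/[N:6]=[C:9](\C(F)(F)F)[O:8][c:4]1ccc(-c2ccoc2)cc1>>C[N:6]([C:9](C(F)(F)F)=[O:8])[c:4]1ccc(-c2ccoc2)cc1`. The starting molecule is an imidate built around C9, which carries a single bond to O8 and a double bond to N6. Each of the three atoms in this short chain bears one further group: C9 a trifluoromethyl group, N6 a methyl group, and O8 a benzene ring, joined through its ring carbon C4. That benzene ring has one other substituent, a furan ring, on the carbon para to C4. The furan is attached through a ring carbon that has no bond to the furan oxygen. The furan ring has five ring atoms, four carbons and one oxygen, and the benzene ring has six carbons. In the reaction the benzene ring moves from oxygen to nitrogen, with C4 as the carbon that changes partners: C4-O8 breaks and C4-N6 forms. Around C9 the double bond changes place: O8-C9 rises to a double bond and C9-N6 drops to a single bond. The product is an amide in which N6 bears three carbons, C4, C9 and its methyl group, and O8 is now a carbonyl oxygen on C9. As drawn, this reaction is a Chapman rearrangement; a card (the numbers of one class's reactions, counted together) of that class is counted over 36 such reactions that we have computed ourselves; these reactions all start from an aryl or pyridin-2-yl N-methylimidate, a phenyl acetimidate with an aryl or furyl group on nitrogen, or phenyl N-(3-methoxyphenyl)formimidate, with a second aromatic ring on the imidoyl carbon, on the ring that shifts or on nitrogen. The setting: electronic energy, ωB97M-V/def2-TZVP//B3LYP-D3(BJ)/def2-SVP, the gas phase; a barrier is measured from the minimum at the reactant end of the path. The card's median barrier is 41.0 kcal/mol, and eight of ten of its barriers lie between 39.4 kcal/mol and 44.5 kcal/mol. As an estimate for a member left out, the median of the others has a mean absolute error of 1.8 kcal/mol; for 53% of the members it lies within two kcal/mol. Estimated from the other members alone, this reaction's barrier is 40.8 kcal/mol. The barrier that the calculation finds for this reaction is 45.4 kcal/mol. The range of eight in ten of the card's barriers has this one over its upper end. By 4.6 kcal/mol the estimate is too low: a miss larger than the card's mean error, 1.8 kcal/mol. At the saddle point, for C4-N6 the card's middle eight tenths run from 1.81 Å to 1.89 Å, the card's estimate is 1.83 Å, the calculated length 1.93 Å; for C4-O8 the card's middle eight tenths run from 1.69 Å to 1.79 Å, the card's estimate is 1.70 Å, the calculated length 1.81 Å.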